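Let us put on the board what the forecaster could see: the two reactants, `CC(C)[C:3]1([NH2:6])O[CH:8]1C` and `[CH2:4]=[CH2:9]`, the product `[H]/[N:6]=[C:3](\O[CH:8](C)[CH2:9][CH3:4])C(C)C`, and the list of bonds that change. What stayed hidden is every number of the calculation: no geometry of the saddle point, no energy, no bond order.

We read the drawing ourselves. In the reactant, C3 and C8 sit with an oxygen in a three-membered ring. C3 carries the amino nitrogen N6 and an isopropyl group, and C8 carries a methyl group. H6 is bonded to N6. The partner is ethylene, C4 and C9. In the product the three-membered ring is gone. C8-C3 breaks and N6-H6 breaks. C8-C9 forms and C4-H6 forms. C3-N6 rises to a double bond, and C9-C4 drops to a single bond. The reacting atoms H6, N6, C3, C8, C9 and C4 make a ring of six at the transition state.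

Now the reasoning from the structures alone. The forecaster pictured a group transfer of the ene type, and it thought that the ring bond would play the part of a double bond. The forecaster reasoned that the small ring should make that bond cheap to stretch. It thought that the isopropyl and methyl groups would stabilise the loosened carbon centres, and that the nitrogen lone pair would feed the growing carbon-nitrogen double bond. The forecaster argued that ethylene, lacking any substituent, would count against the step. It reasoned that the hydrogen would have to be handed over within a six-centre array. The barrier was expected to lie above that of an ene step on an activated alkene and below the cost of a homolytic ring opening. The forecaster reasoned that the release of energy would pull the transition state toward the reactants, while the stretching of a sigma bond and the moving of a hydrogen would pull it back. Its guess for the transition state was central. It expected both breaking bonds to be clearly stretched there.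

We turn to the geometry. The saddle point shows 1.39 Å for C4-H6 and 2.24 Å for C8-C9 and 1.29 Å for N6-H6 and 1.88 Å for C8-C3 at the transition state. For what follows, bond orders are Wiberg bond orders in the IAO basis and charges are IAO charges, at B3LYP-D3(BJ)/def2-SVP on the data set's geometries. On the two breaking bonds: the bond order of N6-H6 at the transition state, 0.47, and that of C8-C3, 0.43, are about the same. On the two forming bonds: the bond order of C4-H6 at the transition state, 0.42, and that of C8-C9, 0.42, are about the same. The two bonds that change their order show a bond order of 1.42 for C3-N6 at the transition state and a bond order of 1.41 for C9-C4. On the four as a group: on average the four forming and breaking bonds stand at 48% of their change in bond order. The charges at the two ends of the hydrogen transfer are -0.49 e on N6 and -0.43 e on C4, with 0.21 e on H6 between them.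

Now we need energies, and a convention for them: unless something else is named, an energy here is an electronic energy at B3LYP-D3/TZVP in the gas phase, and a barrier is counted from the separate reactants, each as the data set optimised it on its own. The RGD1 data set reports no path followed from this saddle point at a DFT level; it assigned the saddle point to this reaction with a trained classifier; the energies, at B3LYP-D3/TZVP, are the set's own, and the bond orders and charges are ours, at B3LYP-D3(BJ)/def2-SVP on the set's geometries. For the climb the calculation gives a barrier in electronic energy at B3LYP-D3/TZVP in the gas phase (above the separate reactants, each as the data set optimised it on its own) that comes to 53.3 kcal/mol. For the balance between the two sides the calculation gives a -44.3 kcal/mol reaction energy in electronic energy at B3LYP-D3/TZVP in the gas phase (between the molecules of the two sides, each as the data set optimised it on its own). For the way back the calculation gives a reverse barrier in electronic energy at B3LYP-D3/TZVP in the gas phase (above the product as the data set optimised it on its own) that comes to 97.7 kcal/mol.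

What remains is to go item by item. On the barrier: the blind forecast of 36.0 kcal/mol for the barrier in electronic energy at B3LYP-D3/TZVP in the gas phase (above the separate reactants, each as the data set optimised it on its own) lies 17.3 kcal/mol under the calculated value. On the position of the transition state: the blind forecast that the transition state would be central holds: the saddle point is central. On the bond from nitrogen to hydrogen: the blind forecast of 1.30 Å for N6-H6 at the transition state is 0.01 Å longer than the calculated value and counts as a hit. On the ring bond: the forecast of 2.15 Å for C8-C3 is 0.27 Å longer than the calculated value.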